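In `C[N:9]=[C:4]=[N:3]C1OCCO1`, a methyl group sits on N9, and on N3 sits a saturated ring of five atoms, two of them oxygen, attached through the ring carbon that lies between those oxygens. Its partner, `C[C:6](=[O:7])[OH:8]`, is acetic acid: a methyl group stands on C6, the carbon that bears both reacting oxygens, with O7 as the carbonyl oxygen and O8 as the hydroxyl oxygen carrying H8. The step as drawn is `C[N:9]=[C:4]=[N:3]C1OCCO1.C[C:6](=[O:7])[OH:8]>>C[NH:9]/[C:4](=[N:3]/C1OCCO1)[O:7][C:6](C)=[O:8]`. As drawn, from left to right, this step is an addition of a carboxylic acid to a carbodiimide over a ring of six, giving the O-acylisourea. The product side holds one molecule, `C[NH:9]/[C:4](=[N:3]/C1OCCO1)[O:7][C:6](C)=[O:8]`. H8 is bonded to O8 on the reactant side and to N9 on the product side: the O8-H8 bond breaks and the N9-H8 bond forms. The new hydrogen stands on the nitrogen with the methyl group; N3, the nitrogen with the ring, carries none on either side. The other new bond, C4-O7, joins the carbonyl oxygen of the acid to the central carbon of the carbodiimide. N9-C4, drawn double in the reactant, drops to a single bond. In the acid fragment, O7-C6 drops to a single bond and C6-O8 rises to a double bond. O7 bridges C6 and C4 in the product, and O8 is its carbonyl oxygen. Everything here is at B3LYP-D3(BJ)/def2-SVP in the gas phase, the geometries and harmonic frequencies too; throughout this class two molecules become one; each reaction energy is the difference between the separate, relaxed molecules of the two sides: what the product side has, less what the reactant side has. This step has an electronic reaction energy of -23.3 kcal/mol; with zero-point energy it stands at -20.5 kcal/mol: a correction of +2.8 kcal/mol. Zero-point energy is what vibrations hold even at absolute zero; one molecule made from two has more vibrations than the two had together. Whatever the class, over 22,029 computed steps in which two molecules become one, the largest with 28 non-hydrogen atoms, the correction has a median of +4.5 kcal/mol, and four in five lie between +3.4 kcal/mol and +5.6 kcal/mol; for a similar step of a class not counted here: add 4.5 kcal/mol to its electronic reaction energy; margin 1.1 kcal/mol. That count is mostly of cycloadditions, though, and a whole class of any kind can lie outside its margin. Narrowed to this class (49 counted steps) the median correction is +2.6 kcal/mol and four in five fall between +2.4 kcal/mol and +2.9 kcal/mol; the step told here stands inside that range. To estimate the reaction energy with zero-point energy of a further step of this class, add 2.6 kcal/mol to its electronic reaction energy and allow 0.3 kcal/mol, as far as that range reaches from the median; such a margin covers the correction alone and says nothing of how accurate either reaction energy is. On this step the coarser rule gives -18.8 kcal/mol against -20.5 kcal/mol computed: 1.7 kcal/mol apart, outside the coarser rule's margin of 1.1 kcal/mol. The class's rule on this step: -23.3 kcal/mol plus 2.6 kcal/mol gives -20.7 kcal/mol, 0.2 kcal/mol from the computed -20.5 kcal/mol, inside the class's margin of 0.3 kcal/mol; here the class's rule comes nearer.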